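`C=C/[CH:8]=[N+:9](\C)[CH2-:5].C[C:7]#[C:1]C(F)F`

Two new bonds have to be made to get this ring, C8-C7 and C5-C1, and the whole job is drawn here: `C=C/[CH:8]=[N+:9](\C)[CH2-:5].C[C:7]#[C:1]C(F)F>>C=C[C@H:8]1[N:9](C)[CH2:5][C:1](C(F)F)=[C:7]1C`. The drawing shows nothing broken outright: C8-N9 drops to a single bond, and C7-C1 is drawn triple on the left and double on the right. The step drawn here, read from left to right, is a 1,3-dipolar cycloaddition of an azomethine ylide to an alkyne.

As with any ring I plan to make, I start by working out which atom ends up next to which. The left-hand partner is `C=C/[CH:8]=[N+:9](\C)[CH2-:5]`. N9 carries a methyl group and the formal plus charge, C5 is a methylene end with the formal minus charge, and C8 carries one hydrogen and the vinyl group. The other partner is `C[C:7]#[C:1]C(F)F`, an alkyne with a methyl group on C7 and a difluoromethyl group on C1. C5 joins C1 and C8 joins C7, so a ring of five atoms closes: C8, N9, C5, C1 and C7. N9 sits between C8 and C5 in the ring, and its methyl group stays on it. The vinyl group stays on C8, which is a stereocentre as drawn, and the formal charges are gone in the product, `C=C[C@@H]1C(C)=C(C(F)F)CN1C`.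

Now for the numbers, which come from the calculation. For all that comes next, unless the sentence names something else, read every energy as electronic energy at B3LYP-D3(BJ)/def2-SVP in the gas phase and every barrier as measured from the complex of the two partners. Where bonds are weighed, by bond order is meant the Wiberg bond order in the IAO basis, by charge the IAO charge.

Along the path, the two atom pairs to watch are C8 with C7 and C5 with C1: at 25% of the stretch of the path in which the bonds change, the electronic energy at B3LYP-D3(BJ)/def2-SVP in the gas phase is 4.9 kcal/mol above the complex of the two partners, with C8-C7 at 2.64 Å (bond order 0.15), C5-C1 at 2.42 Å (0.20).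

Where does the transition state lie? The transition state comes at 27% of the stretch of the path in which the bonds change. How far have the two forming bonds come there? The two forming bonds have made 18% of their change in bond order at the transition state, on average: by that measure (under 40% early, over 60% late) it is early; where it lies on the way, in per cent of the stretch, is another measure.

How high is the climb for anyone wanting to run this step? The calculation finds a barrier that comes to 4.9 kcal/mol above the complex of the two partners, in electronic energy at B3LYP-D3(BJ)/def2-SVP in the gas phase. Beside it stands a barrier that comes to 4.9 kcal/mol above the complex of the two partners, in electronic energy at ωB97M-V/def2-TZVP//B3LYP-D3(BJ)/def2-SVP in the gas phase.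

As for the overall shape of the profile, the path has a single stage.

Then the new bonds C8-C7 and C5-C1 once more: at 100% of the stretch of the path in which the bonds change, the electronic energy at B3LYP-D3(BJ)/def2-SVP in the gas phase is 48.7 kcal/mol below the complex of the two partners, with C8-C7 at 1.60 Å (bond order 0.93), C5-C1 at 1.55 Å (0.96).

Mind you, the point at 100% of that stretch is not the path's end: its energy stands 19.6 kcal/mol above the minimum at the product end of the path. The whole step comes out with a reaction energy that comes to -68.3 kcal/mol between the minima at the two ends of the path, in electronic energy at B3LYP-D3(BJ)/def2-SVP in the gas phase.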